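`c1cc([C:9]([CH:6]=[C:4]=[O:8])=[O:3])ccn1.C[C:7]#[CH:10]>>C[c:7]1[c:4](=[O:8])[cH:6][c:9](-c2ccncc2)[o:3][cH:10]1`

`COC[C:9](=[O:3])[CH:6]=[C:4]=[O:8].C[C:7]#[CH:10]>>COC[c:9]1[o:3][cH:10][c:7](C)[c:4](=[O:8])[cH:6]1`

As drawn, from left to right, either reaction is a [4+2] cycloaddition of an alpha-oxoketene with an alkyne to a 4H-pyran-4-one.

In the 4-pyridyl member and the methoxymethyl member alike, the alkyne is propyne, with its methyl group on C7 and a hydrogen on the terminal carbon C10. The other partner carries one chain in both: the ketone carbon C9, double-bonded to O3, is joined to C6, and C6 is double-bonded to the ketene carbon C4, which holds O8. Two new bonds form, O3-C10 and C4-C7, and they close the ring; no drawn bond breaks. In the same step C6-C4 and O3-C9 each drop to a single bond, C9-C6 rises to a double bond, and the triple bond C10-C7 becomes a double bond. The one group that is changed stands on C9: a pyridine ring in the 4-pyridyl member, a methoxymethyl group in the methoxymethyl member. C9 forms no new bond and lies next to O3, one end of the new O3-C10 bond. Each product is a six-membered ring holding one oxygen. That ring runs O3, C10, C7, C4, C6, C9, with O8 as a ketone oxygen on C4.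

One set of geometries, from the gas phase, serves both media; a barrier means, for both members, the height above the separated molecules; two barriers that lie 1.0 kcal/mol or less apart count as too close to call; all barriers here are electronic energies from one level, B3LYP-D3(BJ)/def2-SVP.

In the gas phase the calculation gives 16.0 kcal/mol for the 4-pyridyl member and 18.9 kcal/mol for the methoxymethyl member; the gap is 2.9 kcal/mol, and the lower barrier is the 4-pyridyl member's.

The 4-pyridyl member's barrier stands at 17.7 kcal/mol and the methoxymethyl member's at 20.9 kcal/mol in a conductor-like polarizable continuum model of toluene: the two lie 3.2 kcal/mol apart, and the 4-pyridyl member has the lower barrier.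

Between the gas phase and the conductor-like model of toluene the two barriers move by +1.7 kcal/mol (the 4-pyridyl member) and +2.0 kcal/mol (the methoxymethyl member); taken as the methoxymethyl member's barrier less the 4-pyridyl member's, the gap is +2.9 kcal/mol in the gas phase and +3.2 kcal/mol in the conductor-like model of toluene, a move of 0.3 kcal/mol.

With 299 pairs of 216 reactions of this class counted, 1.4 kcal/mol is the median size of a barrier's move and 0.2 kcal/mol that of a gap's; eight of ten gaps move by 0.4 kcal/mol or less; of the 196 pairs whose gap is called in the gas phase, the order in the conductor-like model of toluene is the same in 181, the reverse in none and too close to call in 15; the count takes in this pair too.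

As for a further pair of this class, carry the gap over from the gas phase to the conductor-like model of toluene unchanged and allow 0.4 kcal/mol, which covers eight cases of ten; against a gap's 0.2 kcal/mol, a barrier's own median move is 1.4 kcal/mol: twice as much or more; how true the continuum model is lies outside these numbers.

Worked on this pair: a move of 0.3 kcal/mol, within the allowance of 0.4 kcal/mol; the order of the two holds, with the 4-pyridyl member the lower in the gas phase as in the conductor-like model of toluene.

How often such an estimate holds was counted on some computed cases of the class; for further cases it may hold less often.

With the geometries unchanged, a better level, ωB97M-V/def2-TZVP, gives gas-phase barriers of 24.2 kcal/mol for the 4-pyridyl member and 26.5 kcal/mol for the methoxymethyl member.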